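Exam question: in the step `C=[C:3]1[C-:1](C)[C@@H:5](C)[NH2+:6]1>>C=[C:3](/[C:1](C)=[CH:5]\C)[NH2:6]`, which bonds change, and how high is the barrier? In this step, as in every member of its class, a carbon-nitrogen bond breaks and a carbon-carbon single bond becomes a double bond; the members are steps that start from one molecule, all from a public data set and recomputed here. In the steps of one class the same bonds change and the same ones share an atom; the members have at most 10 non-hydrogen atoms.

As drawn, a methyl group sits on each of C1 and C5. C1 has no hydrogen and carries a formal negative charge, while C5 carries one hydrogen and is a stereocentre. Next to these two atoms stand C3, which bears an exocyclic methylene group, and N6, which carries two hydrogens and a formal positive charge. The reactant is a four-membered ring made up of C3, C1, C5 and N6, in which C1 and N6 are each joined to both C3 and C5. The two formal charges cancel, and the molecule as a whole is neutral. N6-C5 breaks and the ring opens. C1-C5 rises to a double bond. The product is an open-chain diene with no formal charges: N6 is now a neutral amino group on C3, which still bears the methylene group, while C1 bears its methyl group and C5 its hydrogen and methyl group on the new double bond.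

Both barriers count from the minimum at the reactant end of the path, at B3LYP-D3(BJ)/def2-SVP in the gas phase, with geometries and harmonic frequencies of that level; in this class one molecule passes through the saddle point. At absolute zero the vibrations still hold energy, the zero-point energy; its change up to the saddle point corrects the electronic barrier. This step's barrier is 9.2 kcal/mol in electronic energy and 8.0 kcal/mol with zero-point energy: a correction of -1.2 kcal/mol. Four in five of 74 counted steps of the class show a correction from -1.4 kcal/mol to -0.7 kcal/mol, median -1.1 kcal/mol; this step's correction lies inside that range. Taking 1.1 kcal/mol off the electronic barrier of each of these steps gave the one with zero-point energy to within 0.4 kcal/mol in at least four cases in five: the margin to keep. 9.2 kcal/mol less 1.1 kcal/mol leaves 8.1 kcal/mol; computed: 8.0 kcal/mol; the gap, 0.1 kcal/mol, lies inside the margin.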